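Start with the drawing: `C[C@@:5]1(c2ccc(Cl)cc2)[CH:1]=[CH:3][CH2:2][S:6]1(=O)=O>>C/[C:5](c1ccc(Cl)cc1)=[CH:1]/[CH:3]=[CH2:2].O=[S:6]=O`. On the left, C5 carries a methyl group and a phenyl ring with chlorine in the para position, and it is bonded to S6 on one side and to C1 on the other. S6 holds two oxygens, each by a double bond, and its other ring neighbour is C2, a methylene carbon. C1 and C3 share the ring's carbon-carbon double bond, and C3 connects to C2. That makes a five-membered ring of C5, C1, C3, C2 and S6.

On the right, the carbon chain has no sulfur left on it. C5-S6 and C2-S6 break, and S6 leaves with its two oxygens. C5-C1 rises to a double bond, C3-C2 rises to a double bond, and C1-C3 drops to a single bond. The methyl group and the chlorophenyl ring stay on C5 across the arrow.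

As drawn, from left to right, this step is a cheletropic loss of sulfur dioxide from a 3-sulfolene to a diene.

Open questions: how high is the saddle point above the reactant? What energy change does the whole step carry? How far do these two numbers differ from one level to another?

The saddle point and the minima on both sides were optimised at B3LYP-D3(BJ)/def2-SVP in the gas phase. That is the geometry's own level, and every other level here is a single point on those geometries. What follows is electronic energy at B3LYP-D3(BJ)/def2-SVP in the gas phase wherever nothing else is named, with each barrier counted from the reactant at its lowest located minimum.

For the step as drawn, the calculation gives a barrier in electronic energy above the reactant at its lowest located minimum at B3LYP-D3(BJ)/def2-SVP in the gas phase that comes to 17.9 kcal/mol. The whole step comes out with a reaction energy of 6.8 kcal/mol in electronic energy between the separate, relaxed molecules of the two sides at B3LYP-D3(BJ)/def2-SVP in the gas phase.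

Now one basis set after another, keeping the functional. The single points give a barrier in electronic energy above the reactant at its lowest located minimum at B3LYP-D3(BJ)/def2-TZVP//B3LYP-D3(BJ)/def2-SVP in the gas phase that comes to 21.5 kcal/mol. For the whole step they give a reaction energy of 8.4 kcal/mol in electronic energy between the separate, relaxed molecules of the two sides at B3LYP-D3(BJ)/def2-TZVP//B3LYP-D3(BJ)/def2-SVP in the gas phase. In terms of the shift, going from B3LYP-D3(BJ)/def2-SVP to B3LYP-D3(BJ)/def2-TZVP//B3LYP-D3(BJ)/def2-SVP, in electronic energy in the gas phase, raises the barrier, counted from the reactant at its lowest located minimum, by 3.6 kcal/mol.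

Next, the other functional on the original basis set. Here the single points yield a barrier in electronic energy above the reactant at its lowest located minimum at ωB97X-D/def2-SVP//B3LYP-D3(BJ)/def2-SVP in the gas phase that comes to 26.9 kcal/mol. The whole step now carries a reaction energy of 10.0 kcal/mol in electronic energy between the separate, relaxed molecules of the two sides at ωB97X-D/def2-SVP//B3LYP-D3(BJ)/def2-SVP in the gas phase. Against the geometry's own level, going from B3LYP-D3(BJ)/def2-SVP to ωB97X-D/def2-SVP//B3LYP-D3(BJ)/def2-SVP, in electronic energy in the gas phase, raises the barrier, counted from the reactant at its lowest located minimum, by 9.0 kcal/mol. Outside that comparison, ωB97M-V/def2-TZVP, which benchmarks usually find more accurate, gives this step a barrier of 31.8 kcal/mol and a reaction energy of +14.0 kcal/mol on the same geometries.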